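`COc1cccc(/[C:8](C)=[S+:5]/[O-:2])c1.FC(F)(F)[C:6]#[CH:1]>>COc1cccc([C@:8]2(C)[S:5][O:2][C:6](C(F)(F)F)=[CH:1]2)c1`

`C/[C:8](C1CCCC1)=[S+:5]\[O-:2].FC(F)(F)[C:6]#[CH:1]>>C[C@:8]1(C2CCCC2)[S:5][O:2][C:6](C(F)(F)F)=[CH:1]1`

The two reactions shown share their class: either one, taken from left to right as drawn, is a 1,3-dipolar cycloaddition of a sulfine (a thiocarbonyl oxide) to an alkyne.

Same in the 3-methoxyphenyl member and the cyclopentyl member: the alkyne on the left-hand side, with hydrogen on C1 and a trifluoromethyl group on C6, and the sulfine unit of the other reactant, where C8 is double-bonded to S5, S5 carries O2, and a methyl group sits on C8. S5 is drawn with a positive formal charge, O2 with a negative one. The right-hand side of each reaction is one molecule, built around a five-membered ring that runs C8, S5, O2, C6, C1 and back to C8: one sulfur, one oxygen, three carbons. Two new bonds stand there that the left-hand side lacks: C8-C1 forms, and O2-C6 forms. No drawn connection between atoms is gone. C8-S5 drops to a single bond. C1-C6 is a triple bond on the left and a double bond in the ring on the right. The formal charges on S5 and O2 are gone, and C8 ends up with four different partners: the methyl group, the varied group, S5 and C1.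

That varied group is the one change between the members. In the 3-methoxyphenyl member it is a benzene ring with a methoxy group, and in the cyclopentyl member a saturated five-membered carbon ring. On both sides of each reaction it is bonded through one ring carbon straight to C8, an atom whose bonds change. The methoxy group stands further off, on the benzene ring.

At neither level is a structure relaxed again: reactants and products stand as optimised at B3LYP-D3(BJ)/def2-SVP; gas phase and electronic energy are common to the four reaction energies; right-hand side less left-hand side, taken between the separate, relaxed molecules of the two sides: that is either member's reaction energy; two reaction energies within 1.0 kcal/mol of each other are too close to call; otherwise the more negative one is named as the lower.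

For the reaction energy at B3LYP/def2-SVP the calculation returns -52.9 kcal/mol for the 3-methoxyphenyl member and -57.7 kcal/mol for the cyclopentyl member: the cyclopentyl member is lower in reaction energy by 4.8 kcal/mol.

Taken at B3LYP-D3(BJ)/def2-SVP, the reaction energy is -60.9 kcal/mol in the 3-methoxyphenyl member's case and -65.9 kcal/mol in the cyclopentyl member's: the cyclopentyl member is lower in reaction energy by 5.0 kcal/mol.

On paper, the cyclopentyl member's reaction forwards and the 3-methoxyphenyl member's backwards add up to an exchange, whose energy is the cyclopentyl member's reaction energy less the 3-methoxyphenyl member's.

Putting B3LYP-D3(BJ)/def2-SVP in place of B3LYP/def2-SVP shifts the 3-methoxyphenyl member's reaction energy by -8.0 kcal/mol and the cyclopentyl member's by -8.2 kcal/mol; the difference was -4.8 kcal/mol and becomes -5.0 kcal/mol: a change of 0.2 kcal/mol.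

In this class, where 566 pairs of 461 reactions are counted, this change of level shifts a reaction energy by 8.4 kcal/mol and the difference within a pair by 0.7 kcal/mol, median sizes; in eight pairs out of ten the difference changes by at most 1.3 kcal/mol; for the 429 pairs that can be ranked at B3LYP/def2-SVP, the ranking at B3LYP-D3(BJ)/def2-SVP is the same in 390, reversed in 1 and too close to call in 38; this pair was itself counted.

For one more pair from the class, estimate the difference at B3LYP-D3(BJ)/def2-SVP by the one at B3LYP/def2-SVP; eight times out of ten the two lie within 1.3 kcal/mol; the lower member stays the lower in 390 of 429 pairs that can be ranked; single reaction energies are shifted at least twice as much, 8.4 kcal/mol against 0.7 kcal/mol in the median; agreement between the two settings is counted; the accuracy of either level is a separate matter.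

Carried over unchanged, this pair's difference would be off by 0.2 kcal/mol, within the 1.3 kcal/mol allowed; the ranking is the same both times: the cyclopentyl member lies lower at B3LYP/def2-SVP and at B3LYP-D3(BJ)/def2-SVP.

How often such an estimate holds was counted on some computed cases of the class; for further cases it may hold less often.

A basis as small as def2-SVP describes oxidised sulfur poorly. The reaction energies are better taken from ωB97M-V/def2-TZVP, which on the same geometries gives -52.0 kcal/mol for the 3-methoxyphenyl member and -54.9 kcal/mol for the cyclopentyl member.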